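A: Take `c1coc(/[C:5](=[CH:7]/[CH:8]=[CH2:3])[CH:9]=[CH2:2])c1>>c1coc([C:5]2=[CH:9][CH2:2][CH2:3][CH:8]=[CH:7]2)c1` as drawn. C2 and C3 are the two ends of an open chain, and each is a methylene end with two hydrogens. C2 is bonded to C9 and C3 to C8. The furan ring stands on C5, an inner carbon of that chain.

B: So neither reacting end carries the furan ring. Which bonds must change?

A: C3-C2 forms, and that closes a ring of six carbons: C2, C3, C8, C7, C5 and C9. C3-C8, C7-C5 and C9-C2 each drop to a single bond. C8-C7 and C5-C9 each rise to a double bond. The furan ring stays as drawn, now hanging on the new ring at C5.

B: What kind of step is that?

A: As drawn, from left to right, this step is a 6 pi electrocyclic ring closure.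

B: Where does the saddle point come from?

A: The saddle point and the minima on both sides were optimised at B3LYP-D3(BJ)/def2-SVP in the gas phase. Every other level here is a single point on those structures.

B: Then two questions stay open. How high is the barrier at that level, and how far does the number differ at the other levels?

A: For the energies, unless something else is named, an energy here is an electronic energy at B3LYP-D3(BJ)/def2-SVP in the gas phase and a barrier is counted from the reactant at its lowest located minimum. The ring closure faces a 25.9 kcal/mol barrier in electronic energy above the reactant at its lowest located minimum at B3LYP-D3(BJ)/def2-SVP in the gas phase.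

B: And the next level?

A: The calculation there has a 27.3 kcal/mol barrier in electronic energy above the reactant at its lowest located minimum at M06-2X/6-31G(d)//B3LYP-D3(BJ)/def2-SVP in the gas phase.

B: And the remaining one?

A: That single point has a 28.3 kcal/mol barrier in electronic energy above the reactant at its lowest located minimum at ωB97X-D/def2-TZVP//B3LYP-D3(BJ)/def2-SVP in the gas phase.

B: Now the reaction energies, in the same order of levels.

A: The step from open chain to ring comes with a reaction energy that comes to -19.3 kcal/mol in electronic energy between the reactant and the product, each at its lowest located minimum at B3LYP-D3(BJ)/def2-SVP in the gas phase. Next stands a reaction energy that comes to -22.6 kcal/mol in electronic energy between the reactant and the product, each at its lowest located minimum at M06-2X/6-31G(d)//B3LYP-D3(BJ)/def2-SVP in the gas phase. The remaining level has a reaction energy that comes to -21.6 kcal/mol in electronic energy between the reactant and the product, each at its lowest located minimum at ωB97X-D/def2-TZVP//B3LYP-D3(BJ)/def2-SVP in the gas phase.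

B: Back to the barrier. What is the shift against the level of the geometry, taking the levels in turn?

A: In electronic energy in the gas phase, the change from B3LYP-D3(BJ)/def2-SVP to M06-2X/6-31G(d)//B3LYP-D3(BJ)/def2-SVP raises the barrier, counted from the reactant at its lowest located minimum, by 1.4 kcal/mol.

B: And for the remaining level?

A: In electronic energy in the gas phase, the change from B3LYP-D3(BJ)/def2-SVP to ωB97X-D/def2-TZVP//B3LYP-D3(BJ)/def2-SVP raises the barrier, counted from the reactant at its lowest located minimum, by 2.4 kcal/mol.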